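`[CH:2]#[N+:1][CH2-:3].FC[C:4]#[CH:8]>>FC[C:4]1=[CH:8][CH2:3][N:1]=[CH:2]1`

`[CH:2]#[N+:1][CH2-:3].c1ccc(CC[C:4]#[CH:8])cc1>>c1ccc(CC[C:4]2=[CH:8][CH2:3][N:1]=[CH:2]2)cc1`

One class holds both reactions shown: taken from left to right as drawn, either one is a 1,3-dipolar cycloaddition of a nitrile ylide to an alkyne.

The fluoro member and the benzyl member start from the same nitrile ylide, a chain of three atoms in which N1 stands between C2 and C3, with a formal positive charge on N1 and a formal negative charge on C3. Its partner on the left-hand side is in each case a terminal alkyne, with C4 and C8 joined by a triple bond and hydrogen on C8. The right-hand side of each reaction is a single molecule. It contains a five-membered ring of four carbons and one nitrogen. Two bonds are new in that ring, C2-C4 and C3-C8. C4-C8 is drawn there as a double bond. The triple bond between nitrogen and the ylide's terminal carbon has also become a double bond. The formal charges of the ylide are gone. The changed group stands on the methylene carbon bonded to C4: the fluoro member has a fluorine atom there, and the benzyl member has a benzyl group. On both sides of each reaction, the methylene carbon lies next to C4 and the changed group lies one atom further off.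

For both members the reaction energy is taken between the separate, relaxed molecules of the two sides, right-hand side less left-hand side; reactants and products keep the structures optimised at B3LYP-D3(BJ)/def2-SVP, where their harmonic frequencies are computed as well; reaction energies are ranked with their signs, the more negative being the lower, and not ranked at 1.0 kcal/mol or less apart; neither the level nor the medium changes: each number is a reaction energy at B3LYP-D3(BJ)/def2-SVP in the gas phase; in the free energies the temperature is 298.15 K and each molecule is an ideal gas at 1 atm; two molecules end as one in both reactions: translation and rotation are given up for vibration, a loss of entropy that the free energy counts and the electronic energy does not.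

In electronic energy the reaction energy of the fluoro member is -94.5 kcal/mol and that of the benzyl member -92.8 kcal/mol; the fluoro member's reaction energy is the lower of the two, by 1.7 kcal/mol.

In free energy the fluoro member shows a reaction energy of -75.8 kcal/mol, the benzyl member one of -73.6 kcal/mol, so that the fluoro member lies 2.2 kcal/mol lower.

Subtracting the fluoro member's reaction energy from the benzyl member's gives the energy of a formal exchange: the benzyl member's reaction forwards, the fluoro member's backwards.

From electronic energy to free energy, +18.7 kcal/mol is the shift of the fluoro member's reaction energy and +19.2 kcal/mol that of the benzyl member's; the difference was +1.7 kcal/mol and becomes +2.2 kcal/mol: a change of 0.5 kcal/mol.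

For this class the count runs over 175 pairs, which draw on 187 reactions: this change of the kind of energy shifts a reaction energy by 19.3 kcal/mol and the difference within a pair by 0.4 kcal/mol, median sizes; in eight pairs out of ten the difference changes by at most 0.8 kcal/mol; 99 pairs can be ranked in electronic energy, and in free energy the ranking is unchanged in 82, reversed in none and lost, as too close, in 17; this pair was itself counted.

Given a further pair from this class, take the difference as it stands in electronic energy and use that value in free energy: eight pairs out of ten stay within 0.8 kcal/mol; of the 99 ranked pairs the ranking survives in 82; one reaction energy alone shifts by 19.3 kcal/mol in the median, at least double the 0.4 kcal/mol of a difference; the 0.8 kcal/mol reflects how the differences scatter, not how accurate the harmonic treatment is.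

In this pair the difference changes by 0.5 kcal/mol, within the rule's 0.8 kcal/mol; the ranking is the same both times: the fluoro member lies lower in electronic energy and in free energy.

How often such an estimate holds was counted on some computed cases of the class; for further cases it may hold less often.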